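`C[C:9]1=[C:8](c2ccco2)[C@H:3]2CC[C@@H:6]1[C:4]2=[O:7]>>C[C:9]1=[CH:6]CC[CH:3]=[C:8]1c1ccco1.[C-:4]#[O+:7]`

`C[C:9]1=[C:8](c2cccc(F)c2)[C@@H:3]2CC[C@H:6]1[C:4]2=[O:7]>>C[C:9]1=[CH:6]CC[CH:3]=[C:8]1c1cccc(F)c1.[C-:4]#[O+:7]`

As drawn, from left to right, either reaction is a cheletropic loss of carbon monoxide from a cyclic ketone to a diene.

The single change between the two structures is the group on C8: the 2-furyl member carries a five-membered oxygen ring there, bound through the carbon next to its oxygen, and the 3-fluorophenyl member carries a benzene ring with fluorine meta to the bond to C8. Each reactant is a bridged bicyclic ketone with seven ring carbons. Three bridges join the bridgehead atoms C3 and C6: the carbonyl carbon C4, which bears O7; two methylene groups; and the double bond between C8 and C9. C9 bears a methyl group. The same bond changes apply to both members. Two bonds break, C3-C4 and C6-C4, and no bond to a new partner forms. C3-C8 rises to a double bond, C9-C6 rises to a double bond, C4-O7 rises to a triple bond, and C8-C9 drops to a single bond. The varied group therefore stays on C8, an atom that keeps its bonded partners and stands directly next to C3, one of the two atoms that give up a bond to C4. The products are carbon monoxide, made of C4 and O7, and a six-membered ring diene that holds C3, C8, C9, C6 and the two methylene carbons, with the varied group still on C8 and the methyl group on C9.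

One set of geometries, from B3LYP-D3(BJ)/def2-SVP, serves both levels; the numbers compared are electronic energies in the gas phase; both members' barriers are counted from the reactant at its lowest located minimum; a gap is called only where it is larger than 1.0 kcal/mol.

The barriers at M06-2X/def2-TZVP are 38.3 kcal/mol for the 2-furyl member and 37.0 kcal/mol for the 3-fluorophenyl member: the 3-fluorophenyl member has the lower one, by 1.3 kcal/mol.

The 2-furyl member's barrier stands at 41.0 kcal/mol and the 3-fluorophenyl member's at 39.3 kcal/mol at ωB97M-V/def2-TZVP; the 3-fluorophenyl member's is the lower by 1.7 kcal/mol.

The change from M06-2X/def2-TZVP to ωB97M-V/def2-TZVP moves the 2-furyl member's barrier by +2.7 kcal/mol and the 3-fluorophenyl member's by +2.3 kcal/mol; the gap, the 3-fluorophenyl member's barrier less the 2-furyl member's, goes from -1.3 kcal/mol to -1.7 kcal/mol: a move of 0.4 kcal/mol.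

With 320 pairs of 264 reactions of this class counted, the same change of level moves a barrier by 2.4 kcal/mol in the median and a pair's gap by 0.2 kcal/mol, sizes without sign; eight of ten gaps move by 0.4 kcal/mol or less; among the 144 pairs with a called gap at M06-2X/def2-TZVP the order is the same at ωB97M-V/def2-TZVP for 123, the other way round for none and too close to call for 21; this pair is among those counted.

Turning to a further pair of the class, the gap at ωB97M-V/def2-TZVP is estimated as the gap at M06-2X/def2-TZVP, plus or minus 0.4 kcal/mol in eight cases of ten; against a gap's 0.2 kcal/mol, a barrier's own median move is 2.4 kcal/mol: twice as much or more; none of these numbers says how accurate either level is.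

This pair's gap moves by 0.4 kcal/mol, within the 0.4 kcal/mol that eight of ten keep; and the order stands: the lower barrier is the 3-fluorophenyl member's at M06-2X/def2-TZVP and at ωB97M-V/def2-TZVP.

How often such an estimate holds was counted on some computed cases of the class; for further cases it may hold less often.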